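As drawn, the four-carbon partner `[CH2:6]=[CH:4][CH:7]=[CH2:2]` carries nothing but hydrogen on C6, C4, C7 and C2. The other partner, `O=C/[CH:8]=[CH:9]/c1ccco1`, has an aldehyde group on C8 and a furyl ring on C9, the two lying trans across the double bond. In the product `O=C[C@H:8]1[CH2:6][CH:4]=[CH:7][CH2:2][C@@H:9]1c1ccco1` these groups sit on neighbouring carbons of a new cyclohexene ring. Two bonds form, C6-C8 and C2-C9. C4-C7 rises to a double bond, while C6-C4, C7-C2 and C8-C9 each drop to a single bond. The reacting atoms make a ring of six at the transition state, which is of the endo type, with the aldehyde carbonyl group s-cis to the C8-C9 double bond.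

From the structures alone, the forecaster reasoned that the aldehyde group on C8 should ease the addition. It thought that the furyl ring on C9 would partly undo this help. The forecaster argued that both partners would have to bend toward each other, so the climb was expected to remain considerable. For the reaction energy, the forecaster reasoned that exchanging two pi bonds for two sigma bonds should release much energy. It expected the lost conjugation of the alkene with the furan and with the aldehyde to take some of that back.

A convention is needed at this point: barriers are counted from the separated molecules; unless something else is named they are given in electronic energy, in the gas phase, at ωB97M-V/def2-TZVP//B3LYP-D3(BJ)/def2-SVP. On that footing the saddle point stands for an 18.5 kcal/mol barrier in electronic energy above the separated molecules at ωB97M-V/def2-TZVP//B3LYP-D3(BJ)/def2-SVP in the gas phase. As to the height of the climb, the blind forecast of 18.0 kcal/mol for the barrier in electronic energy above the separated molecules at ωB97M-V/def2-TZVP//B3LYP-D3(BJ)/def2-SVP in the gas phase came out 0.5 kcal/mol too low, which counts as a hit. The product side is described by a reaction energy in electronic energy between the separate, relaxed molecules of the two sides at ωB97M-V/def2-TZVP//B3LYP-D3(BJ)/def2-SVP in the gas phase that comes to -40.5 kcal/mol. The blind forecast of -36.0 kcal/mol for the reaction energy in electronic energy between the separate, relaxed molecules of the two sides at ωB97M-V/def2-TZVP//B3LYP-D3(BJ)/def2-SVP in the gas phase came out 4.5 kcal/mol too high.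

The same saddle point can be quoted in other kinds of energy. With vibrations at their lowest level included, one has a 20.5 kcal/mol barrier in electronic energy with zero-point energy above the separated molecules at ωB97M-V/def2-TZVP//B3LYP-D3(BJ)/def2-SVP in the gas phase. The thermal terms then yield a 19.5 kcal/mol barrier in enthalpy above the separated molecules at ωB97M-V/def2-TZVP//B3LYP-D3(BJ)/def2-SVP in the gas phase. The next kind is a 33.3 kcal/mol barrier in free energy (harmonic, 1 atm) above the separated molecules at ωB97M-V/def2-TZVP//B3LYP-D3(BJ)/def2-SVP in the gas phase. A different handling of the soft vibrations leads to a 33.8 kcal/mol barrier in free energy (low modes after Grimme, 1 atm) above the separated molecules at ωB97M-V/def2-TZVP//B3LYP-D3(BJ)/def2-SVP in the gas phase. The standard state of a free energy for dissolved species is a fixed reference concentration of one mole per litre, in place of the reference pressure used for a gas. Referred to that state, the calculation has a 31.4 kcal/mol barrier in free energy (harmonic, 1 M) above the separated molecules at ωB97M-V/def2-TZVP//B3LYP-D3(BJ)/def2-SVP in the gas phase, and with both changes applied a 32.0 kcal/mol barrier in free energy (low modes after Grimme, 1 M) above the separated molecules at ωB97M-V/def2-TZVP//B3LYP-D3(BJ)/def2-SVP in the gas phase.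

There remains the level of theory, varied while the structures are kept: on the geometries optimised at B3LYP-D3(BJ)/def2-SVP, the saddle point's and those of the minima on both sides, the barrier in electronic energy above the separated molecules in the gas phase comes to 13.1 kcal/mol at B3LYP-D3(BJ)/def2-SVP, 15.8 kcal/mol at M06-2X/6-311+G(d,p), 14.5 kcal/mol at PBE0-D3(BJ)/def2-TZVP, 18.9 kcal/mol at ωB97X-D/6-311+G(d,p) and 18.5 kcal/mol at ωB97M-V/def2-TZVP. Against the level of the geometries themselves, going from B3LYP-D3(BJ)/def2-SVP to PBE0-D3(BJ)/def2-TZVP//B3LYP-D3(BJ)/def2-SVP, in electronic energy in the gas phase, raises the barrier, counted from the separated molecules, by 1.4 kcal/mol. Likewise, going from B3LYP-D3(BJ)/def2-SVP to M06-2X/6-311+G(d,p)//B3LYP-D3(BJ)/def2-SVP, in electronic energy in the gas phase, raises the barrier, counted from the separated molecules, by 2.7 kcal/mol. Finally, going from B3LYP-D3(BJ)/def2-SVP to ωB97X-D/6-311+G(d,p)//B3LYP-D3(BJ)/def2-SVP, in electronic energy in the gas phase, raises the barrier, counted from the separated molecules, by 5.7 kcal/mol.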